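`CS[C:3](=[S:4])[O:1][c:6]1ccccc1-c1ccc(Br)cc1>>CS[C:3]([S:4][c:6]1ccccc1-c1ccc(Br)cc1)=[O:1]`

`COC(=O)Oc1cccc[c:6]1[O:1][C:3](SC)=[S:4]>>COC(=O)Oc1cccc[c:6]1[S:4][C:3](SC)=[O:1]`

Each of the two reactions drawn here, read from left to right, is a 1,3 shift of an aryl group from oxygen to sulfur in O-aryl thiono compounds.

The two structures differ at one ring position: the 4-bromophenyl member carries a 4-bromophenyl group where the methoxycarbonyloxy member carries a methoxycarbonyloxy group. The rest of the two reactants is the same: a benzene ring whose carbon C6 bears O1, with O1 linking that ring to the thiocarbonyl carbon C3, which holds S4 by a double bond and also bears a methylsulfanyl group. In the 4-bromophenyl member, the varied group is another benzene ring, joined through a carbon-carbon bond and with bromine at the position opposite that link. In the methoxycarbonyloxy member, the varied group is attached through an oxygen atom to a carbonyl carbon that also carries a methoxy group. In both reactions, C6-S4 forms and C6-O1 breaks, so the aryl ring ends up on S4. O1-C3 rises to a double bond, and C3-S4 drops to a single bond. The varied group stands on the ring carbon directly next to C6; it is therefore adjacent to a reacting atom and is itself on no atom that forms or breaks a bond. Each product is a carbonyl compound in which C3 bears O1, S4 and the methylsulfanyl group, and S4 links C3 to the substituted ring.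

Which barrier is the lower is said only for gaps over 1.0 kcal/mol; both kinds of energy rest on the geometries computed at B3LYP-D3(BJ)/def2-SVP, and the harmonic frequencies are computed there too; the barriers are given at B3LYP-D3(BJ)/def2-SVP, in the gas phase, all of them; the zero of both barriers is the reactant at its lowest located minimum; a free energy here means 298.15 K and an ideal gas at 1 atm for every molecule.

The 4-bromophenyl member comes to a barrier of 40.8 kcal/mol in electronic energy, the methoxycarbonyloxy member to one of 42.5 kcal/mol: the two lie 1.7 kcal/mol apart, and the 4-bromophenyl member has the lower barrier.

In free energy, the 4-bromophenyl member has a barrier of 39.4 kcal/mol and the methoxycarbonyloxy member one of 39.4 kcal/mol: the two are the same to the tenth, too close to call.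

The barriers move by -1.4 kcal/mol for the 4-bromophenyl member and by -3.1 kcal/mol for the methoxycarbonyloxy member between electronic energy and free energy: the gap (the methoxycarbonyloxy member's barrier less the 4-bromophenyl member's) goes from +1.7 kcal/mol to 0.0 kcal/mol and so moves by 1.7 kcal/mol.

For the 160 pairs counted in this class, which 145 reactions make up, by size, the median move is 1.4 kcal/mol for a barrier and 0.3 kcal/mol for a gap, and eight gaps of ten move by 0.5 kcal/mol or less; 41 of the pairs have a gap that is called in electronic energy: in free energy the order is kept in 29 of these, turned round in none and too close to call in 12; this pair is among those counted.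

Turning to a further pair of the class, the estimate of the gap in free energy is the gap in electronic energy, to within 0.5 kcal/mol in eight cases of ten; against a gap's 0.3 kcal/mol, a barrier's own median move is 1.4 kcal/mol: twice as much or more; how true the harmonic treatment is lies outside these numbers.

This pair's gap moves by 1.7 kcal/mol, beyond the allowance of 0.5 kcal/mol; the 4-bromophenyl member has the lower barrier in electronic energy; in free energy the two are too close to call.

How often such an estimate holds was counted on some computed cases of the class; for further cases it may hold less often.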